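The question is this: for the step `CC(C)(C)OC(=O)[CH:6]=[N+:8]=[N-:1].[CH:4]#[CH:3]>>CC(C)(C)OC(=O)[C@@H:6]1[N:8]=[N:1][CH:3]=[CH:4]1`, which bonds change, what ring closes, and how high is the barrier?

Two bonds have to be made, C6-C4 and N1-C3, and no bond breaks. C6-N8 drops to a single bond. C4-C3 is a triple bond in the reactant and a double bond in the product. N8-N1 is drawn as a double bond on both sides of the arrow.

The diazo ester `CC(C)(C)OC(=O)[CH:6]=[N+:8]=[N-:1]` brings three atoms to the new ring: C6, which carries one hydrogen and the tert-butyl ester group, then the central nitrogen N8 with its formal plus charge, then the terminal nitrogen N1 with its formal minus charge. Acetylene `[CH:4]#[CH:3]` brings two atoms, C3 and C4, each with one hydrogen. C6 and N1 are the ends of the three-atom chain, and C4 and C3 are the ends of the acetylene unit. C6 bonds to C4 and N1 bonds to C3, so the two partners close on each other at both ends.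

The product `CC(C)(C)OC(=O)[C@H:6]1[CH:4]=[CH:3][N:1]=[N:8]1` is a five-membered ring, running C6, N8, N1, C3, C4 and back to C6. It bears no formal charge. C6 is now a ring carbon with four single bonds, to its hydrogen, the ester carbon, N8 and C4, and it is a stereocentre as drawn. C3 and C4 each keep their hydrogen. The atoms of the ester group carry no labels, and none of its bonds changes.

Both new bonds, C6-C4 and N1-C3, form in the same step. At the saddle point the reacting atoms form a ring of five atoms, and the ester carbonyl group is s-trans to the reacting C6-N8 double bond.

Each number in a solvent rests on single points at the gas-phase geometries, in electronic energy at B3LYP-D3(BJ)/def2-SVP, and is set against the gas phase; the barrier is counted from the complex of the two partners; up to 0.5 kcal/mol counts as about the same. For this saddle point the calculation finds a barrier of 19.1 kcal/mol in the gas phase. In acetonitrile the conductor-like model raises the barrier by 0.9 kcal/mol and SMD raises it by 0.5 kcal/mol: the second counts as about the same as in the gas phase. In toluene the conductor-like model raises the barrier by 0.5 kcal/mol and SMD raises it by 0.1 kcal/mol: both count as about the same as in the gas phase. In the conductor-like model the barrier comes out about the same in acetonitrile and in toluene: 0.4 kcal/mol apart. The charges are IAO charges. The labelled atoms are the diazo carbon C6, the diazo nitrogens N8 and N1 and the acetylene carbons C3 and C4: at them C6-C4 and N1-C3 form, C6-N8 drops to a single bond and C4-C3 drops to a double bond. The labelled atoms bear 0.21 e less charge, whatever its sign, at the transition state than at the reactant end of the path. Of every 100 steps computed alike whose labelled atoms bear over 0.10 e less charge, signs aside, at the transition state, acetonitrile in the conductor-like model lowers the barrier in 31, leaves it about the same in 37 and raises it in 32: this step is one of the 32 with the higher barrier; in SMD acetonitrile leaves this step's barrier about the same.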